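`N[C:7]1=[C:2](N)C[N:8](N)[C:9](=O)N1`

A: Begin with the bonds. C9-C7 forms and N8-C2 forms, while N8-C9 breaks. C7-C2, drawn double in the reactant, drops to a single bond.

B: Show me the structures.

A: The reactant is `N[C:7]1=[C:2](N)C[N:8](N)[C:9](=O)N1`, a six-membered ring. In it C9 is the carbonyl carbon, held between N8 and a ring nitrogen that leads on to C7. C2 reaches N8 through one methylene group. The product is `N[C@@:7]1([C@@:2]2(N)C[N:8]2N)N[C:9]1=O`.

B: So the six-membered ring is gone. What replaces it?

A: Two rings joined by C7-C2. N8, the methylene carbon and C2 make a three-membered ring. C7, the ring nitrogen and C9 make a second three-membered ring, which keeps the carbonyl oxygen on C9.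

B: And the four labelled atoms at the saddle point?

A: There the reacting atoms C7, C2, N8 and C9 form a ring of four atoms.

B: Then I have questions. How high is the barrier for this exchange? How does the product stand against the reactant? And how much does each number move when the method changes?

A: A convention comes before any energy: unless something else is named, an energy here is an electronic energy at B3LYP-D3(BJ)/def2-SVP in the gas phase, and a barrier is counted from the minimum at the reactant end of the path. The saddle point and the minima on both sides were optimised there; every other method is a single point on those geometries.

B: Good. The barrier, then.

A: For the climb the calculation gives a barrier of 96.8 kcal/mol in electronic energy above the minimum at the reactant end of the path at B3LYP-D3(BJ)/def2-SVP in the gas phase.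

B: And the two ends of the path?

A: Between them the calculation gives a reaction energy of 71.6 kcal/mol in electronic energy between the minima at the two ends of the path at B3LYP-D3(BJ)/def2-SVP in the gas phase.

B: Now take the same functional and basis set, minus the dispersion term.

A: The calculation then gives a barrier of 98.1 kcal/mol in electronic energy above the minimum at the reactant end of the path at B3LYP/def2-SVP//B3LYP-D3(BJ)/def2-SVP in the gas phase. As a shift, going from B3LYP-D3(BJ)/def2-SVP to B3LYP/def2-SVP//B3LYP-D3(BJ)/def2-SVP, in electronic energy in the gas phase, raises the barrier, counted from the minimum at the reactant end of the path, by 1.3 kcal/mol. For the two minima it gives a reaction energy of 71.0 kcal/mol in electronic energy between the minima at the two ends of the path at B3LYP/def2-SVP//B3LYP-D3(BJ)/def2-SVP in the gas phase.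

B: And the other functional, with its other basis set?

A: There the calculation gives a barrier of 98.9 kcal/mol in electronic energy above the minimum at the reactant end of the path at M06-2X/def2-TZVP//B3LYP-D3(BJ)/def2-SVP in the gas phase. For the two minima it gives a reaction energy of 64.9 kcal/mol in electronic energy between the minima at the two ends of the path at M06-2X/def2-TZVP//B3LYP-D3(BJ)/def2-SVP in the gas phase.

B: What is the shift of the barrier there?

A: By the calculation, going from B3LYP-D3(BJ)/def2-SVP to M06-2X/def2-TZVP//B3LYP-D3(BJ)/def2-SVP, in electronic energy in the gas phase, raises the barrier, counted from the minimum at the reactant end of the path, by 2.1 kcal/mol.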